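Start with what the forecaster could see, and what it could not. It had the structures and the bonds that change, along with the level, the medium and the question asked. It had no number from the calculation. You get the same view now: `CC[N+:7](=[CH2:4])[O-:8].CO/[CH:5]=[CH:3]/C>>CC[N:7]1[CH2:4][C@@H:3](C)[C@H:5](OC)[O:8]1`. The step drawn here, read from left to right, is a 1,3-dipolar cycloaddition of a nitrone to an alkene. Partner A is `[CH2:4]=[N+:7]([O-:8])CC`, which bears C4, N7 and O8, and partner B is `C/[CH:3]=[CH:5]/OC`, which bears C3 and C5.

What can you read off the drawing? In partner A, C4 is a methylene end double-bonded to N7, and N7 carries an ethyl group and the negatively charged O8. In partner B, C3 carries a methyl group, C5 carries a methoxy group, and a double bond joins the two. Two bonds form, C4-C3 and O8-C5. C4-N7 drops to a single bond, and C3-C5 drops to a single bond. The drawn product holds a five-membered ring of N7, C4, C3, C5 and O8. The transition state on this path is exo, and its reacting atoms form a ring of five. Endo and exo go by the alkene's methyl group here, and not by its ether group.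

What would you say from that alone? The forecaster reasoned that the methoxy group on C5 would push electron density to C3. It argued that the filled orbital of partner B should have its largest coefficient on C3, and that the empty orbital of partner A should be concentrated on C4. The forecaster concluded that C4-C3 should be the more advanced bond at the transition state, and that O8-C5 should form later. The forecaster guessed a length for each forming bond, and it expected O8-C5 to be clearly the longer of the two. The forecaster judged that a simple alkyl nitrone and a mildly activated alkene should meet with no strong acceleration from charge transfer. It inferred a single value for the barrier from that. The forecaster pictured an early transition state, with both forming bonds still well beyond their final lengths.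

Now to the calculation, and to the geometry. Take C4-C3: the calculation has a C4-C3 distance of 1.54 Å at the product end of the path and a C4-C3 distance of 2.13 Å at the transition state. The forecast of 2.20 Å for C4-C3 proved 0.07 Å too long, which counts as a hit.

And the other new bond? The optimised structure shows an O8-C5 distance of 1.42 Å at the product end of the path and an O8-C5 distance of 2.21 Å at the transition state. The forecast of 2.50 Å for O8-C5 proved 0.29 Å too long.

Lengths give you one view, and bond orders give you a second; the bond orders are of Wiberg's kind, in the IAO basis and the charges are IAO charges, at B3LYP-D3(BJ)/def2-SVP. The two forming bonds stand at a bond order of 0.42 for C4-C3 at the transition state and a bond order of 0.30 for O8-C5. Elsewhere in the ring you find a bond order of 1.36 for C4-N7, a bond order of 1.44 for C3-C5 and a bond order of 1.18 for N7-O8.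

How far along the way is that? In terms of change, C4-C3 has made 43% of its change in bond order, and O8-C5 has made 31% of its change in bond order. Over the pair, the two forming bonds have made 37% of their change in bond order on average. That brings you to the look of the transition state. The blind forecast that the transition state would be early holds: this is an early transition state.

How many stages does the path have? The path has a single stage.

What about charge between the partners? Look at each of them in turn: partner A has taken up 0.08 e of charge at the transition state, and partner B has given up 0.08 e of charge at the transition state.

Energies come next, and you need one convention for them: unless the sentence names something else, read every energy as electronic energy at ωB97M-V/def2-TZVP on geometries from B3LYP-D3(BJ)/def2-SVP in the gas phase and every barrier as measured from the separated molecules. In the calculation, the whole step comes to a -39.3 kcal/mol reaction energy at ωB97M-V/def2-TZVP//B3LYP-D3(BJ)/def2-SVP in the gas phase, in electronic energy, between the separate, relaxed molecules of the two sides.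

What does it cost to reach the transition state? Split that cost by partner. The 16.3 kcal/mol of electronic energy to distort partner A, the 12.2 kcal/mol of electronic energy to distort partner B and the electronic interaction energy of -20.6 kcal/mol between them add up to the barrier of 7.9 kcal/mol in electronic energy above the separated molecules at B3LYP-D3(BJ)/def2-SVP in the gas phase.

Return to the convention set out above, and the calculation arrives at a 14.4 kcal/mol barrier at ωB97M-V/def2-TZVP//B3LYP-D3(BJ)/def2-SVP in the gas phase, in electronic energy, above the separated molecules. The blind forecast of 13.0 kcal/mol for the barrier in electronic energy above the separated molecules at ωB97M-V/def2-TZVP//B3LYP-D3(BJ)/def2-SVP in the gas phase proved 1.4 kcal/mol too low, which counts as a hit.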